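`COC(=O)C[N:6]=[N+:1]=[N-:5].Clc1cccc([C:7]#[N:8])c1`

One position varies in this series: the group on C7, the carbon of the cyano group. Four groups are tried there: 3-chlorophenyl in `N#Cc1cccc(Cl)c1`, 1,3-dioxolan-2-yl in `N#CC1OCCO1`, methoxymethyl in `COCC#N` and 3,5-difluorophenyl in `N#Cc1cc(F)cc(F)c1`.

What do the four reactions share? Each nitrile meets one azide, `COC(=O)C[N:6]=[N+:1]=[N-:5]`. Its chain of three nitrogens runs N6, N1, N5, with N6 carrying the methylene that leads to the ester group and N5 standing at the open end. As drawn for the 3-chlorophenyl member, the reaction is `COC(=O)C[N:6]=[N+:1]=[N-:5].Clc1cccc([C:7]#[N:8])c1>>COC(=O)C[n:6]1[n:1][n:5][n:8][c:7]1-c1cccc(Cl)c1`. Two bonds form in all four members: N6-C7 and N5-N8. The three azide nitrogens and the two atoms of the cyano group then make up one ring of five atoms, in the sequence N6, N1, N5, N8, C7. The varied group stays outside this ring, bonded to C7, and the ester side stays on N6.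

Where does the difference sit? In every member it begins at the atom bonded directly to C7, and that atom is always a carbon. Two members carry a benzene ring there. The 3-chlorophenyl member has one chlorine on that ring, and the 3,5-difluorophenyl member has two fluorines on it. The other two members carry a saturated carbon bearing oxygen. In the methoxymethyl member that carbon holds one oxygen and two hydrogens. In the 1,3-dioxolan-2-yl member it holds two oxygens and one hydrogen, and it belongs to a ring of its own with five atoms. The drawings thus give two pairs: one with a benzene ring on C7, and one with oxygen on the neighbouring carbon.

How high is the climb for each group? Energies are given in electronic energy at ωB97M-V/def2-TZVP//B3LYP-D3(BJ)/def2-SVP in the gas phase and a barrier is counted from the separated molecules, unless something else is named. The four line up as follows, in rising order of the barrier in electronic energy above the separated molecules at ωB97M-V/def2-TZVP//B3LYP-D3(BJ)/def2-SVP in the gas phase: the 1,3-dioxolan-2-yl member, 19.0 kcal/mol; the methoxymethyl member, 20.5 kcal/mol; the 3,5-difluorophenyl member, 23.8 kcal/mol, and the 3-chlorophenyl member, 24.1 kcal/mol, about the same. The spread across the series is a range of 5.1 kcal/mol between the lowest and the highest value of the barrier in electronic energy above the separated molecules at ωB97M-V/def2-TZVP//B3LYP-D3(BJ)/def2-SVP in the gas phase in the series.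

What does the transition state look like in each member? Charges will be part of the answer, and charges are IAO charges and bond orders are Wiberg bond orders in the IAO basis, at B3LYP-D3(BJ)/def2-SVP. Across the series, the transition state is early in all four members.

Which distances separate the reacting atoms at that point? For the two new bonds, the optimised structures have N6-C7 at 1.92 Å and N5-N8 at 2.10 Å at the transition state of the 3-chlorophenyl member, alongside N6-C7 at 1.91 Å and N5-N8 at 2.15 Å at the transition state of the 1,3-dioxolan-2-yl member. The remaining two structures have N6-C7 at 1.91 Å and N5-N8 at 2.14 Å at the transition state of the methoxymethyl member, and N6-C7 at 1.91 Å and N5-N8 at 2.12 Å at the transition state of the 3,5-difluorophenyl member.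

What charge does the carbon under attack carry in each member? This atom bears the varied group, and the calculation places a charge of 0.14 e on C7 at the transition state of the 3-chlorophenyl member, next to a charge of 0.09 e on C7 at the transition state of the 1,3-dioxolan-2-yl member. Then come a charge of 0.12 e on C7 at the transition state of the methoxymethyl member, and a charge of 0.14 e on C7 at the transition state of the 3,5-difluorophenyl member.

And its partner in the cyano group, the nitrogen that takes up the bond from N5? Here the calculation has a charge of -0.27 e on N8 at the transition state of the 3-chlorophenyl member, alongside a charge of -0.27 e on N8 at the transition state of the 1,3-dioxolan-2-yl member. The other two members show a charge of -0.28 e on N8 at the transition state of the methoxymethyl member, and a charge of -0.26 e on N8 at the transition state of the 3,5-difluorophenyl member.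

One quantity remains, and it belongs to the two ends of the reaction: the separate molecules on one side and the finished ring on the other. In rising order of the reaction energy in electronic energy between the separate, relaxed molecules of the two sides at ωB97M-V/def2-TZVP//B3LYP-D3(BJ)/def2-SVP in the gas phase: the 1,3-dioxolan-2-yl member, -39.4 kcal/mol; the methoxymethyl member, -37.4 kcal/mol; the 3,5-difluorophenyl member, -34.5 kcal/mol; the 3-chlorophenyl member, -33.1 kcal/mol.

Does the reaction energy go along with the barrier in these four members?

Among the four members, in every pair that differs in both, the lower barrier in electronic energy above the separated molecules at ωB97M-V/def2-TZVP//B3LYP-D3(BJ)/def2-SVP in the gas phase goes with the lower reaction energy between the separate, relaxed molecules of the two sides.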